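`COc1ccccc1[C:1]1=[CH:9][O:4][C:2]1(C)C`

At the reactant end of the path stands a four-membered ring built from C1, C9, O4 and C2. The reaction as drawn is `COc1ccccc1[C:1]1=[CH:9][O:4][C:2]1(C)C>>COc1ccccc1[C:1]([CH:9]=[O:4])=[C:2](C)C`. The step drawn here, read from left to right, is a four-electron ring opening of a 2H-oxete. The reactant `COc1ccccc1[C:1]1=[CH:9][O:4][C:2]1(C)C` has a double bond between C1 and C9, and O4 bridges C9 and C2. C1 carries a benzene ring with a methoxy group on the ring carbon next to the point of attachment. C2 carries two methyl groups, and C9 carries one hydrogen. The product `COc1ccccc1[C:1]([CH:9]=[O:4])=[C:2](C)C` holds no four-membered ring: C9 and O4 make up an aldehyde group on C1, and C1 is joined by a double bond to C2, which keeps both methyl groups.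

Counting neighbours gives the bond changes. O4 has two neighbours in the reactant, C9 and C2, and one in the product, C9. C9 has the same three neighbours on both sides: C1, O4 and its hydrogen. C2 has four neighbours in the reactant and three in the product. O4-C2 breaks, and it is the one bond drawn as breaking. O4-C9 rises to a double bond, C1-C2 rises to a double bond, and C9-C1 drops to a single bond.

How these changes run along the path is a matter for the calculation. Unless something else is named, an energy here is an electronic energy at B3LYP-D3(BJ)/def2-SVP in the gas phase, and a barrier is counted from the minimum at the reactant end of the path. By bond order is meant the Wiberg bond order in the IAO basis. The atoms to look at are O4 and C2, the pair whose bond is drawn as breaking. In the calculation, 51% of the way along the stretch of the path in which the bonds change the electronic energy at B3LYP-D3(BJ)/def2-SVP in the gas phase lies 22.4 kcal/mol above the minimum at the reactant end of the path; O4-C2 measures 2.02 Å (bond order 0.49). At what point of the stretch does the bond between this pair reach the midpoint of its change? O4-C2 reaches half of its change at 54% of the stretch of the path in which the bonds change. Where does the transition state lie? The transition state lies at 62% of that stretch. How high does it stand? The calculation finds a barrier above the minimum at the reactant end of the path, in electronic energy at B3LYP-D3(BJ)/def2-SVP in the gas phase that comes to 23.1 kcal/mol. Beside it stands a barrier above the minimum at the reactant end of the path, in electronic energy at ωB97M-V/def2-TZVP//B3LYP-D3(BJ)/def2-SVP in the gas phase that comes to 26.6 kcal/mol. How far has the bond change come at this saddle point? Judged by how far the bond change has come at the transition state, 61% (under 40% early, over 60% late), the transition state is late; the per cent of the stretch says where it lies on the way, which is another measure. The path runs in one stage.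

Beyond the transition state the pair to look at is again O4 and C2. 99% of the way along the stretch of the path in which the bonds change the electronic energy at B3LYP-D3(BJ)/def2-SVP in the gas phase lies 17.5 kcal/mol above the minimum at the reactant end of the path; O4-C2 measures 2.38 Å (bond order 0.12). The point at 99% of that stretch is not the path's end: its energy stands 36.6 kcal/mol above the minimum at the product end of the path. The step has a reaction energy of -19.1 kcal/mol between the minima at the two ends of the path, in electronic energy at B3LYP-D3(BJ)/def2-SVP in the gas phase.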